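`C[C:3]1=[CH:7][C@@H:9](Cc2ccccc2)[O:6]1>>C[C:3](/[CH:7]=[CH:9]/Cc1ccccc1)=[O:6]`

`C[C:3]1=[CH:7][C@@H:9](c2ccncc2)[O:6]1>>C[C:3](/[CH:7]=[CH:9]/c1ccncc1)=[O:6]`

Taken from left to right as drawn, the one reaction is a four-electron ring opening of a 2H-oxete and so is the other.

The single change from the benzyl member to the 4-pyridyl member is the group on C9. On the left-hand side of each reaction stands a four-membered ring of C3, C7, C9 and O6, in which O6 is bonded to both C3 and C9 and a double bond joins C3 to C7. C3 carries a methyl group. On the right-hand side of each reaction stands an open chain with a carbonyl group at C3. The same bonds change in both members. O6-C9 is lost, and the ring is gone with it. O6-C3 rises to a double bond, C3-C7 drops to a single bond, and C7-C9 rises to a double bond. No bond appears between atoms that were unbonded on the left-hand side. The varied group sits directly on C9, an atom whose bonds change, on both sides of each reaction. On the right-hand side, C9 is the end of the new double bond that is remote from C3. In the benzyl member, a methylene carbon links C9 to the benzene ring. In the 4-pyridyl member, C9 is bonded directly to the pyridine ring, at the ring carbon opposite the ring nitrogen.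

One definition serves both members: right-hand side less left-hand side, taken between the reactant and the product, each at its lowest located minimum; the four numbers rest on the structures optimised at B3LYP-D3(BJ)/def2-SVP, on which the harmonic frequencies are computed at the same level; lower means more negative or less positive, and a lower member is named only where the two differ by more than 1.0 kcal/mol; only the kind of energy changes; level and medium stay B3LYP-D3(BJ)/def2-SVP and the gas phase; in the free energies the temperature is 298.15 K and each molecule is an ideal gas at 1 atm.

In electronic energy, -26.6 kcal/mol is computed as the reaction energy of the benzyl member, -30.8 kcal/mol as that of the 4-pyridyl member; the 4-pyridyl member's reaction energy is the lower of the two, by 4.2 kcal/mol.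

In free energy the benzyl member shows a reaction energy of -28.3 kcal/mol, the 4-pyridyl member one of -31.8 kcal/mol: the 4-pyridyl member is lower in reaction energy by 3.5 kcal/mol.

On paper, the 4-pyridyl member's reaction forwards and the benzyl member's backwards add up to an exchange, whose energy is the 4-pyridyl member's reaction energy less the benzyl member's.

The step from electronic energy to free energy changes the reaction energy of the benzyl member by -1.7 kcal/mol and that of the 4-pyridyl member by -1.0 kcal/mol: the difference goes from -4.2 kcal/mol to -3.5 kcal/mol, a change of 0.7 kcal/mol.

For this class the count runs over 368 pairs, which draw on 264 reactions: a reaction energy shifts by 1.4 kcal/mol in the median, a difference by 0.4 kcal/mol (sizes only); eight in ten differences change by 0.7 kcal/mol at most; of 303 pairs with a lower member in electronic energy, that member is still the lower in free energy in 290, the other one in none, and the call is too close in 13; this pair is part of that count.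

If the pair is a new one of this class, the difference in free energy can be put equal to the one in electronic energy, a rule that is off by 0.7 kcal/mol or less eight times out of ten; in 290 of the 303 ranked pairs the lower member stays the same; the 0.4 kcal/mol of a difference compares with 1.4 kcal/mol for a reaction energy on its own: at least double; agreement between the two settings is counted; the accuracy of the harmonic treatment is a separate matter.

In this pair the difference changes by 0.7 kcal/mol, within the rule's 0.7 kcal/mol; the ranking is the same both times: the 4-pyridyl member lies lower in electronic energy and in free energy.

How often such an estimate holds was counted on some computed cases of the class; for further cases it may hold less often.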